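A: Start with `OC[C@H:1]([CH2:7][CH:3]=[CH2:6])[CH:4]=[CH2:2]`. C1 carries a hydroxymethyl group, a vinyl group made of C4 and C2, and an allyl group made of C7, C3 and C6.

B: Which bonds must change to reach `OC/[CH:1]=[CH:4]/[CH2:2][CH2:6][CH:3]=[CH2:7]`?

A: C6-C2 forms and C7-C1 breaks. C1-C4 rises to a double bond, as does C3-C7. C4-C2 drops to a single bond, and so does C6-C3. The reacting atoms form a ring of six atoms at the transition state, and its shape is a boat.

B: What would one expect from the structures alone?

A: The forecaster reasoned that the reactant has two terminal alkenes and that the product trades one of them for an internal trans alkene. It reasoned that the added substitution should stabilise the product, and that losing the branched carbon should offset part of this. The step was therefore expected to run mildly toward the product side in energy.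

B: And the height of the saddle point?

A: The forecaster argued that a boat should cost more than a chair, through eclipsing and through an unfavourable alignment of the two allyl parts. It thought that the hydroxymethyl group on C1 would help only slightly.

B: Fix the convention before any energy.

A: Here the level is ωB97M-V/def2-TZVP//B3LYP-D3(BJ)/def2-SVP in the gas phase and the energies are given in electronic energy, unless something else is named; a barrier is counted from the reactant at its lowest located minimum. For this saddle point the calculation finds a barrier in electronic energy above the reactant at its lowest located minimum at ωB97M-V/def2-TZVP//B3LYP-D3(BJ)/def2-SVP in the gas phase that comes to 48.1 kcal/mol.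

B: How does that sit with the estimate?

A: On the height, the blind forecast of 40.0 kcal/mol for the barrier in electronic energy above the reactant at its lowest located minimum at ωB97M-V/def2-TZVP//B3LYP-D3(BJ)/def2-SVP in the gas phase lies 8.1 kcal/mol under the calculated value. The blind forecast of -3.5 kcal/mol for the reaction energy in electronic energy between the separate, relaxed molecules of the two sides at ωB97M-V/def2-TZVP//B3LYP-D3(BJ)/def2-SVP in the gas phase lies 3.4 kcal/mol under the calculated value.

B: Now change the kind of energy. What comes next?

A: Zero-point energy is the vibrational energy that a molecule keeps even in its lowest vibrational state. With it included, going from electronic energy to electronic energy with zero-point energy at B3LYP-D3(BJ)/def2-SVP in the gas phase lowers the barrier, counted from the reactant at its lowest located minimum, by 1.6 kcal/mol.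

B: Then enthalpy?

A: There going from electronic energy to enthalpy at B3LYP-D3(BJ)/def2-SVP in the gas phase lowers the barrier, counted from the reactant at its lowest located minimum, by 2.0 kcal/mol.

B: And free energy?

A: In the harmonic treatment, going from electronic energy to free energy (harmonic, 1 atm) at B3LYP-D3(BJ)/def2-SVP in the gas phase moves the barrier, counted from the reactant at its lowest located minimum, by 0.6 kcal/mol, which counts as about the same. With the low modes treated after Grimme, going from electronic energy to free energy (low modes after Grimme, 1 atm) at B3LYP-D3(BJ)/def2-SVP in the gas phase moves the barrier, counted from the reactant at its lowest located minimum, by 1.0 kcal/mol, which counts as about the same.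

B: What about the other standard state?

A: The same saddle point then has a barrier in free energy (harmonic, 1 M) above the reactant at its lowest located minimum at ωB97M-V/def2-TZVP//B3LYP-D3(BJ)/def2-SVP in the gas phase that comes to 47.6 kcal/mol.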